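The case discussed in this section pairs `C=C[C:4](N)=[CH2:6].[H]/N=[N:1]\[NH2:2]>>[H]/N=[N:1]\[CH2:6][C:4](N)(C=C)[NH2:2]`, the first reaction, with `[H]/[N:5]=[C:7]1\CC1C.N[CH:9]=O>>CC1C[CH:7]1[NH:5][C:9](N)=O`, the second reaction.

In the first reaction the diene `C=C[C:4](=[CH2:6])N` meets `[H]/N=[N:1]\[NH2:2]`, a chain of three nitrogen atoms. The diene carries an amino group on C4, and the same carbon bears a vinyl group and a double bond to the methylene end C6. The nitrogen chain runs from an imino nitrogen with its hydrogen, through the middle atom N1, to the amino nitrogen N2. Its double bond lies between the imino nitrogen and N1, and a single bond ties N1 to N2. The vinyl group takes no part in the bond changes, and neither does the amino group already on C4.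

The drawing then tells what happens to the named atoms. N2-N1 breaks. C4-N2 forms and C6-N1 forms, and C4-C6 drops to a single bond. At the transition state the reacting atoms, C4, C6, N1 and N2, form a ring of four atoms. The product has something that neither starting material has: C4 now carries two amino groups, the original one and N2, beside the vinyl group, and C6 has become a methylene link between C4 and N1. The nitrogen chain has been cut in two, and its two fragments are now bonded to the neighbouring carbons C4 and C6. The double bond between N1 and the imino nitrogen stays in place.

All barriers here stand at ωB97M-V/def2-TZVP on geometries from B3LYP-D3(BJ)/def2-SVP in the gas phase; each barrier is counted from the separated molecules. Zero-point and thermal terms come from a frequency calculation at B3LYP-D3(BJ)/def2-SVP, at 298.15 K. The first reaction's barrier in kcal/mol: electronic energy 61.7; with zero-point energy 62.3; enthalpy 61.4; free energy (harmonic, 1 atm) 74.6; free energy (low modes after Grimme, 1 M) 72.8.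

The second reaction starts from `[H]/[N:5]=[C:7]1\CC1C` and `N[CH:9]=O`. The former is a three-membered carbon ring made up of C7, a methylene carbon and a carbon that bears a methyl group. C7 carries a double bond to the imino nitrogen N5, and N5 bears a hydrogen. The latter is formamide, whose carbonyl carbon C9 bears the oxygen, an amino group and the hydrogen H9. The ring bonds and the methyl group take no part in the bond changes.

The labels again tell the story of the drawing. C9-H9 breaks. C7-H9 forms and N5-C9 forms, and C7-N5 drops to a single bond. At the transition state the reacting atoms, C7, N5, C9 and H9, form a ring of four atoms, one of them a hydrogen. At the end C7 is a ring carbon bearing the former H9 and N5, and N5 links the ring to C9. C9 now carries the oxygen, the amino group and N5, the arrangement of a urea.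

From electronic energy to free energy, the second reaction's barrier in kcal/mol reads 64.8 (electronic energy), 63.8 (zero-point energy added), 63.2 (enthalpy), 75.8 (free energy, harmonic, 1 atm), 74.1 (free energy, low modes after Grimme, 1 M). At 298.15 K a move of the standard state from 1 atm to 1 M takes 1.9 kcal/mol (RT ln 24.46) off both free-energy barriers: two molecules become one saddle point in each reaction. What is left of the last step once the standard state is set aside, +0.1 in the first reaction and +0.2 kcal/mol in the second, is the low modes' treatment after Grimme.

Read side by side, the drawings share a form. In each, a single bond breaks, its two atoms end up bonded to the two ends of a double bond, and that double bond drops to a single bond. The elements are another matter. In the first reaction the bond that breaks joins nitrogen to nitrogen, and the double bond joins carbon to carbon. In the second reaction the bond that breaks joins carbon to hydrogen, and the double bond joins carbon to nitrogen. The new bonds differ in turn: the first reaction ends with two new carbon-nitrogen bonds, the second with a new carbon-hydrogen bond and a new carbon-nitrogen bond. The hydrogens of the first reaction sit on the amino groups, the vinyl group, the methylene end and the imino nitrogen, and each stays with its atom. Those of the second reaction sit on the ring carbons, the methyl group, the imino nitrogen, the amino group and the carbonyl carbon, and H9 alone moves to a new atom. The drawings differ elsewhere too: a three-membered ring and a carbonyl group belong to the second reaction, a vinyl group to the first.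

Set side by side, one or more of the bonds that form or break in the second reaction end at a hydrogen atom, in the first reaction none does; both start from two molecules and end as one; the two are paired because their electronic barriers lie within 5.0 kcal/mol, their heavy atoms within three, they share no molecule and are not of one class. The second reaction's barrier is the higher in both: by 3.1 kcal/mol in electronic energy and by 1.3 kcal/mol in free energy (low modes after Grimme, 1 M), a gap narrower by 1.8 kcal/mol. Zero-point energy gives +1.6, the step to enthalpy -0.3, the step to free energy +0.6 and the last step -0.1 kcal/mol to the first reaction's barrier less the second's; a plus raises the first reaction's barrier against the second's. Of the four steps zero-point energy moves the gap most; among pairs of this kind (a hydrogen at the changing bonds in one reaction alone; both from two molecules to one) chosen as this one is, computed alike, in which one step leads at all, it is that step in 57 of every 100. Zero-point energy shifts the second reaction's barrier by -1.0 and the first reaction's by +0.6 kcal/mol; the lower of the two steps is the second reaction's.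

In the second reaction as drawn, C9-H9 breaks at the carbonyl carbon of formamide, the atom that ends up bonded to N5. Counted off the drawings, the first reaction has ten bonds to hydrogen at its start and the second ten. The first reaction has ten modes above 2,500 cm-1 in the two separate molecules and ten at the saddle point; the second has ten and nine; in both the first count equals the number of bonds to hydrogen atoms; the second reaction has one such mode fewer at its saddle point and one bond to hydrogen that breaks, C9-H9; the first reaction has none fewer and none that breaks. Of the two zero-point steps the modes above 2,500 cm-1 give -0.7 in the first reaction and -4.3 kcal/mol in the second, the lower in the second reaction; all other modes together give +1.3 in the first and +3.3 kcal/mol in the second. The zero-point step is the lower where a hydrogen is among the atoms whose bonds form or break, as in 67 of 100 pairs of this kind; here every pair of the kind is counted, whichever step leads, and only the two zero-point steps are compared. The modes above 2,500 cm-1 are the stretches of the bonds to hydrogen; in the second reaction the hydrogen whose bond breaks has no such stretch at the saddle point, and that stretch's zero-point energy comes off the barrier; all other modes together close again 2.0 kcal/mol of the gap of 3.6 kcal/mol that the modes above 2,500 cm-1 put between the two zero-point steps.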